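A dimethylamide group and an acetate group sit on neighbouring carbons of the reacting chain in `CN(C)C(=O)[CH2:4][CH2:3][O:9][C:2](C)=[O:7]>>C[C:2]([OH:7])=[O:9].CN(C)C(=O)[CH:4]=[CH2:3]`. As drawn, from left to right, this step is an ester pyrolysis (syn elimination of an acid from a carboxylic or carbonic ester). The reactant `C[C:2](=[O:7])[O:9][CH2:3][CH2:4]C(=O)N(C)C` links its two functional groups through the two carbons C4 and C3. C4 is bonded to the amide carbonyl carbon, to C3, to H4 and to one other hydrogen. C3 is a methylene carbon, and beyond its two hydrogens and C4 it bears the ester oxygen O9. O9 is bonded in turn to C2, the carbonyl carbon of the acetate group, which also bears a methyl group and the doubly bonded oxygen O7. The amide nitrogen carries two methyl groups, and neither the amide group nor the methyl group on C2 appears among the bonds that change. In the drawn reactant, H4 and O7 stand at the two ends of an open chain of reacting atoms that runs through C4, C3, O9 and C2. One bond forms, H4-O7, and two bonds break, H4-C4 and C3-O9. Three other bonds change their order: C4-C3 rises to a double bond, O9-C2 rises to a double bond, and C2-O7 drops to a single bond. At the saddle point the reacting atoms form a ring of six atoms. Two molecules result: acetic acid, `CC(=O)O`, whose hydroxyl group is new, and `[CH2:3]=[CH:4]C(=O)N(C)C`, whose new alkene unit carries the dimethylamide group on C4 and ends in a methylene group at C3. Gas phase, electronic energies, barriers from the reactant at its lowest located minimum; the geometries come from B3LYP-D3(BJ)/def2-SVP. At B3LYP-D3(BJ)/def2-SVP this step's barrier is 41.3 kcal/mol, at B3LYP-D3(BJ)/def2-TZVP 41.8 kcal/mol: a move by +0.5 kcal/mol. Among the 151 steps of its class computed alike the median move is -1.1 kcal/mol; between -1.7 kcal/mol and 0.0 kcal/mol lie eight of ten: this step lies over the upper end of that span. A next step of this class computed alike: its barrier at B3LYP-D3(BJ)/def2-SVP plus the class's median, give or take 1.1 kcal/mol, is what to expect at B3LYP-D3(BJ)/def2-TZVP: it held in eight of ten or more of these steps. For this step the sum is 40.2 kcal/mol and the barrier at B3LYP-D3(BJ)/def2-TZVP 41.8 kcal/mol: 1.6 kcal/mol apart, outside the allowance; without the median added the miss is 0.5 kcal/mol; this step is one of the 151 steps counted.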